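Take nothing on trust, and begin with what the drawing itself demands in `C[C:6](C)=[O+:1][O-:5].COC(C[OH:8])OC>>COC(C[O:8][C:6](C)(C)[O:1][OH:5])OC`: C6-O8 has to form, O5-H8 has to form, and O8-H8 has to break. As drawn, from left to right, this step is a gas-phase addition of the O-H bond of a single water or alcohol molecule across a carbonyl oxide.

Check the left side atom by atom. C6 carries two methyl groups and is doubly bonded to O1. O1 bears the formal positive charge, and O5, bonded to O1 alone, bears the formal negative charge. In the other molecule, O8 is the hydroxyl oxygen: it holds H8 and is joined to a methylene group, whose neighbouring carbon bears two methoxy groups. Now check the right side. C6 has four single bonds, to the two methyl groups, to O1 and to O8. C6-O1 drops to a single bond. O8 has lost H8, and O5 holds it. Count again, to be sure: O8 has one hydrogen on the left and none on the right, while O5 has one bond on the left and two on the right. Nothing in the drawing touches the methyl or methoxy groups.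

The terms come before any number: the level is B3LYP-D3(BJ)/def2-SVP in the gas phase and the energies are given in electronic energy, unless something else is named; a barrier is counted from the complex of the two partners. For the bonds, charges are IAO charges and bond orders are Wiberg bond orders in the IAO basis.

On the climb, how far does H8 stand from O5 and from O8, and how far is C6 from O8? 24% into the stretch of the path in which the bonds change, the electronic energy at B3LYP-D3(BJ)/def2-SVP in the gas phase stands at 9.6 kcal/mol above the complex of the two partners; C6-O8 is 2.15 Å long (bond order 0.20), O5-H8 is 1.45 Å long (0.27), O8-H8 is 1.06 Å long (0.62).

Where does the transition state lie? The transition state comes at 33% of the stretch of the path in which the bonds change. How high is that saddle point? The calculation finds a 10.4 kcal/mol barrier in electronic energy above the complex of the two partners at B3LYP-D3(BJ)/def2-SVP in the gas phase. Beside it stands a 10.7 kcal/mol barrier in electronic energy above the complex of the two partners at ωB97M-V/def2-TZVP//B3LYP-D3(BJ)/def2-SVP in the gas phase. And how far have the bond changes come at that saddle point? Judged by how far the bond changes have come at the transition state, 32% on average (under 40% early, over 60% late), the transition state is early; the per cent of the stretch says where it lies on the way, which is another measure.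

Does H8 let go of O8 in one movement with its arrival on O5, or does one bond change and then the other? Along the path O5-H8 and O8-H8 change together. Along the path the bonds change in one stage. And what of C6-O8, the new bond at the carbon? C6-O8 is half changed at 44% of the stretch of the path in which the bonds change.

Past the saddle point, what has become of C6-O8, O5-H8 and O8-H8? 97% into the stretch of the path in which the bonds change, the electronic energy at B3LYP-D3(BJ)/def2-SVP in the gas phase stands at 17.5 kcal/mol below the complex of the two partners; C6-O8 is 1.46 Å long (bond order 0.90), O5-H8 is 0.98 Å long (0.80), O8-H8 is 1.84 Å long (0.07).

The point at 97% of that stretch is not the path's end: its energy stands 4.4 kcal/mol above the minimum at the product end of the path. The step as a whole carries a reaction energy of -21.9 kcal/mol in electronic energy between the minima at the two ends of the path at B3LYP-D3(BJ)/def2-SVP in the gas phase.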